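Both paths start from one pair of molecules, the diene `CCC[C:6]([CH:1]=[CH2:3])=[CH2:5]` and the alkyne `N#C[C:4]#[CH:9]`. Ahead of any talk of energy, what has to be known is which bonds are at stake. The diene carries its propyl group on C6, and its two methylene ends are C3 and C5. The alkyne carries the cyano group on C4 and a hydrogen on C9. On either path two new carbon-carbon bonds form, one from each methylene end, and each product holds a ring of six carbon atoms. The drawn structures share further changes: C3-C1 and C6-C5 drop to a single bond, C1-C6 rises to a double bond, and C4-C9, drawn triple in the alkyne, stands double in each product.

The fork lies in which methylene end meets which alkyne carbon. The para path is drawn as `CCC[C:6]([CH:1]=[CH2:3])=[CH2:5].N#C[C:4]#[CH:9]>>CCC[C:6]1=[CH:1][CH2:3][C:4](C#N)=[CH:9][CH2:5]1`: here C3-C4 and C5-C9 form, and C4 stands opposite C6 in the ring. The meta path is drawn as `CCC[C:6]([CH:1]=[CH2:3])=[CH2:5].N#C[C:4]#[CH:9]>>CCC[C:6]1=[CH:1][CH2:3][CH:9]=[C:4](C#N)[CH2:5]1`: here C3-C9 and C5-C4 form, and C5 lies between C4 and C6.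

Three things stay open. How far have the new bonds come at each transition state? How high is each barrier? Does the calculation separate the two paths at all?

At each transition state the reacting atoms form a ring of six atoms. Progress along a bond needs a measure: bond orders are Wiberg bond orders in the IAO basis, at B3LYP-D3(BJ)/def2-SVP. On the para path, C3-C4 has covered 18% of the way to its product bond order at the para transition state, and C5-C9 has covered 37% of the way to its product bond order. On the meta path, C3-C9 has covered 34% of the way to its product bond order at the meta transition state, and C5-C4 has covered 19% of the way to its product bond order.

Heights need a convention of their own: the level is ωB97M-V/def2-TZVP//B3LYP-D3(BJ)/def2-SVP in the gas phase, the energies are given in electronic energy and a barrier is counted from the separated molecules, unless something else is named. How high, then, is each saddle point? The barrier in electronic energy above the separated molecules at ωB97M-V/def2-TZVP//B3LYP-D3(BJ)/def2-SVP in the gas phase on the meta path, 18.2 kcal/mol, and that on the para path, 18.8 kcal/mol, are about the same. What exactly separates the two? The barrier in electronic energy above the separated molecules at ωB97M-V/def2-TZVP//B3LYP-D3(BJ)/def2-SVP in the gas phase of the para path and that of the meta path lie 0.6 kcal/mol apart, which counts as about the same. Is there a verdict to be had from these barriers? The meta path and the para path lie too close to name a winner.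

The two saddle points can still be compared as structures, one question at a time. Where on the path do they stand? The transition state is early in both paths. Have the forming bonds come equally far overall? The mean share of their change in bond order that the two forming bonds have made at the meta transition state, 27%, and that at the para transition state, 28%, are about the same. Is the change shared out alike between the two bonds? The synchronicity at the para transition state, 0.65, is smaller than that at the meta transition state, 0.73. Within the para path, which bond is out in front? At the para transition state, C3-C4 is less advanced than C5-C9.

A sceptic still wants to see the product end of each path. The reaction energy in electronic energy between the separate, relaxed molecules of the two sides at ωB97M-V/def2-TZVP//B3LYP-D3(BJ)/def2-SVP in the gas phase on the meta path, -69.6 kcal/mol, and that on the para path, -69.6 kcal/mol, are about the same. One check remains: do the barriers part company at the level used for the geometries? The barrier in electronic energy above the separated molecules at B3LYP-D3(BJ)/def2-SVP in the gas phase on the meta path, 11.9 kcal/mol, and that on the para path, 12.2 kcal/mol, are about the same.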